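Note to self: start with the drawings. The pair is `C=C[C@@H](OC(=C)OC)C1CC1`, with a cyclopropyl ring, and `C=C[C@@H](OC(=C)OC)C(C)(C)C`, with a tert-butyl group, and that group is the only difference. The labelled reaction of the cyclopropyl member is `CO[C:3]([O:7][C@@H:5](C1CC1)[CH:2]=[CH2:9])=[CH2:1]>>CO[C:3](=[O:7])[CH2:1][CH2:9]/[CH:2]=[CH:5]/C1CC1`. C3 carries a methoxy group, O7 and the methylene end C1. O7 joins C3 to C5, and C5 carries the varied group, one hydrogen and the vinyl unit C2 and C9. The reacting atoms C1, C3, O7, C5, C2 and C9 make a ring of six, a boat at the transition state. C1-C9 forms and O7-C5 breaks. C3-O7 rises to a double bond, and C5-C2 rises to a double bond. C1-C3 drops to a single bond, and C2-C9 drops to a single bond. So the varied group sits directly on an atom that loses a bond.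

The forecaster reasoned that O7-C5 would break ahead of C1-C9 forming. It reasoned that positive charge would then gather on the allyl fragment at C5. A cyclopropyl ring should donate electron density into such a centre better than the ordinary carbon-carbon bonds of a tert-butyl group would. The forecaster pictured the boat pressing the group on C5 toward C1 and the methoxy group on C3. A broad tert-butyl group was expected to pay for that, and a thin cyclopropyl ring should pay less. The forecaster concluded that both effects should give the cyclopropyl member the lower barrier by some margin.

What follows is electronic energy at ωB97M-V/def2-TZVP on geometries from B3LYP-D3(BJ)/def2-SVP in the gas phase wherever nothing else is named, with each barrier counted from the reactant at its lowest located minimum. The blind forecast that the cyclopropyl member would have the lower barrier holds: the barrier in electronic energy above the reactant at its lowest located minimum at ωB97M-V/def2-TZVP//B3LYP-D3(BJ)/def2-SVP in the gas phase for the tert-butyl member, 27.7 kcal/mol, is higher than that for the cyclopropyl member, 24.9 kcal/mol. The blind forecast of 1.5 kcal/mol for the gap by which the cyclopropyl member would lie below the other, both barriers taken in electronic energy above the reactant at its lowest located minimum at ωB97M-V/def2-TZVP//B3LYP-D3(BJ)/def2-SVP in the gas phase, came out 1.3 kcal/mol too small, which counts as a hit.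

Counting from one member to the other, the barrier in electronic energy above the reactant at its lowest located minimum at ωB97M-V/def2-TZVP//B3LYP-D3(BJ)/def2-SVP in the gas phase of the tert-butyl member lies 2.8 kcal/mol above that of the cyclopropyl member.

Now the transition states. The group stands on C5. The bond to ask about next is O7-C5, then the bond at the other end of the ring, C1-C9. By bond order is meant the Wiberg bond order in the IAO basis, by charge the IAO charge, at B3LYP-D3(BJ)/def2-SVP. The cyclopropyl member has C1-C9 at 2.68 Å and O7-C5 at 1.90 Å at the transition state of the cyclopropyl member. The tert-butyl member has C1-C9 at 2.59 Å and O7-C5 at 1.91 Å at the transition state of the tert-butyl member. The two members are about the same in the O7-C5 distance, the charge on C1, the charge on O7, the charge on C5 and the charge on C9, all at the transition state. Back to the bond that forms: C1-C9 at the transition state of the cyclopropyl member, 2.68 Å, is longer than that bond at the transition state of the tert-butyl member, 2.59 Å.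

Taking each member by itself, O7-C5 is further along than C1-C9 at the transition state of the cyclopropyl member, and at the transition state of the tert-butyl member, C1-C9 is less advanced than O7-C5. On the position along the path, the transition state is early in both members.

The step ends at the esters `COC(=O)CC/C=C/C1CC1` and `COC(=O)CC/C=C/C(C)(C)C`. For these two ends of the path, the reaction energy in electronic energy between the separate, relaxed molecules of the two sides at ωB97M-V/def2-TZVP//B3LYP-D3(BJ)/def2-SVP in the gas phase for the tert-butyl member, -35.4 kcal/mol, is higher than that for the cyclopropyl member, -36.8 kcal/mol. A second set of barriers comes from the geometry calculations themselves: the barrier in electronic energy above the reactant at its lowest located minimum at B3LYP-D3(BJ)/def2-SVP in the gas phase for the cyclopropyl member, 19.6 kcal/mol, is lower than that for the tert-butyl member, 22.0 kcal/mol.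

And the C1-C9 distance at the transition state, how does it go with the barrier?

In this pair the lower barrier in electronic energy above the reactant at its lowest located minimum at ωB97M-V/def2-TZVP//B3LYP-D3(BJ)/def2-SVP in the gas phase goes with the longer C1-C9 distance at the transition state.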